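What sits at the atoms that react? The step as drawn is `CC(C)c1cc[n:2]cc1.C[C:3](=[O:9])[O:8][OH:6]>>CC(C)c1cc[n+:2]([O-:6])cc1.C[C:3]([OH:9])=[O:8]`. N2 is the nitrogen of a six-membered ring, with a ring carbon on either side and no hydrogen on it, and the isopropyl group stands on the ring carbon opposite N2. In the other molecule, O6 carries H6 and is bonded to O8. O8 is bonded to C3, and C3 bears a methyl group and the carbonyl oxygen O9.

Which bonds have to change? N2-O6 forms and H6-O9 forms, while O6-H6 breaks and O6-O8 breaks. O8-C3 rises to a double bond and C3-O9 drops to a single bond.

As drawn, from left to right, this step is an oxidation of a pyridine at nitrogen to its N-oxide by a peracid.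

What has to be known before an energy for this step means anything? The level behind it. The saddle point and the minima on both sides were optimised at B3LYP-D3(BJ)/def2-SVP, and each other level in this account is a single point on those geometries. Three questions are open: how high is the barrier, what is the reaction energy, and how far do both numbers differ from level to level?

The level here is B3LYP-D3(BJ)/def2-SVP in the gas phase and the kind of energy electronic energy, save where another is named; a barrier is measured from the separated molecules.

Start with the level of the geometries. The calculation finds a barrier above the separated molecules, in electronic energy at B3LYP-D3(BJ)/def2-SVP in the gas phase that comes to 11.6 kcal/mol. For the step as a whole it has a reaction energy of -25.4 kcal/mol between the separate, relaxed molecules of the two sides, in electronic energy at B3LYP-D3(BJ)/def2-SVP in the gas phase.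

The first single point keeps the basis set of the geometries, so what does it give? The step here carries a barrier above the separated molecules, in electronic energy at B3LYP/def2-SVP//B3LYP-D3(BJ)/def2-SVP in the gas phase that comes to 14.3 kcal/mol. Beside it stands a reaction energy of -25.1 kcal/mol between the separate, relaxed molecules of the two sides, in electronic energy at B3LYP/def2-SVP//B3LYP-D3(BJ)/def2-SVP in the gas phase. How large is the shift, and which way does it run? From B3LYP-D3(BJ)/def2-SVP to B3LYP/def2-SVP//B3LYP-D3(BJ)/def2-SVP the barrier, counted from the separated molecules, rises by 2.7 kcal/mol; both barriers are in electronic energy in the gas phase.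

The next single point changes the basis set and keeps the name of the functional. What comes out now? The calculation arrives at a barrier above the separated molecules, in electronic energy at B3LYP-D3(BJ)/def2-TZVP//B3LYP-D3(BJ)/def2-SVP in the gas phase that comes to 12.7 kcal/mol. With it comes a reaction energy of -24.5 kcal/mol between the separate, relaxed molecules of the two sides, in electronic energy at B3LYP-D3(BJ)/def2-TZVP//B3LYP-D3(BJ)/def2-SVP in the gas phase. And the shift? From B3LYP-D3(BJ)/def2-SVP to B3LYP-D3(BJ)/def2-TZVP//B3LYP-D3(BJ)/def2-SVP the barrier, counted from the separated molecules, rises by 1.1 kcal/mol; both barriers are in electronic energy in the gas phase.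

Three further names remain, each with its own basis set. The first of them yields a barrier above the separated molecules, in electronic energy at PBE0-D3(BJ)/def2-TZVP//B3LYP-D3(BJ)/def2-SVP in the gas phase that comes to 16.6 kcal/mol. Its figure for the whole step is a reaction energy of -25.9 kcal/mol between the separate, relaxed molecules of the two sides, in electronic energy at PBE0-D3(BJ)/def2-TZVP//B3LYP-D3(BJ)/def2-SVP in the gas phase. Here too the sceptic wants the shift: from B3LYP-D3(BJ)/def2-SVP to PBE0-D3(BJ)/def2-TZVP//B3LYP-D3(BJ)/def2-SVP the barrier, counted from the separated molecules, rises by 5.0 kcal/mol; both barriers are in electronic energy in the gas phase.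

What of the second name? The step now has a barrier above the separated molecules, in electronic energy at M06-2X/6-311+G(d,p)//B3LYP-D3(BJ)/def2-SVP in the gas phase that comes to 23.1 kcal/mol. Next to that stands a reaction energy of -24.4 kcal/mol between the separate, relaxed molecules of the two sides, in electronic energy at M06-2X/6-311+G(d,p)//B3LYP-D3(BJ)/def2-SVP in the gas phase. Again the same check: from B3LYP-D3(BJ)/def2-SVP to M06-2X/6-311+G(d,p)//B3LYP-D3(BJ)/def2-SVP the barrier, counted from the separated molecules, rises by 11.5 kcal/mol; both barriers are in electronic energy in the gas phase.

One name is left to ask about. The calculation yields a barrier above the separated molecules, in electronic energy at ωB97M-V/def2-TZVP//B3LYP-D3(BJ)/def2-SVP in the gas phase that comes to 21.8 kcal/mol. The two sides are then separated by a reaction energy of -21.2 kcal/mol between the separate, relaxed molecules of the two sides, in electronic energy at ωB97M-V/def2-TZVP//B3LYP-D3(BJ)/def2-SVP in the gas phase. And the last shift? From B3LYP-D3(BJ)/def2-SVP to ωB97M-V/def2-TZVP//B3LYP-D3(BJ)/def2-SVP the barrier, counted from the separated molecules, rises by 10.2 kcal/mol; both barriers are in electronic energy in the gas phase.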